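`C[C@@H:2](CC=O)[C:6]#[N:5]`

What stays fixed has to be settled before anything is compared. In both reactions a cyano group hangs on a carbon, C2, that also bears a methyl group and a hydrogen. In both, that cyano group turns round: C2-C6 breaks, C2-N5 forms, and the nitrile ends as an isonitrile with a formal positive charge on N5 and a formal negative charge on C6. The three reacting atoms C2, C6 and N5 make a ring of three atoms at the saddle point. The 2-oxoethyl member runs as `C[C@@H:2](CC=O)[C:6]#[N:5]>>C[C@@H:2](CC=O)[N+:5]#[C-:6]`, the ethynyl member as `C#C[C@H:2](C)[C:6]#[N:5]>>C#C[C@H:2](C)[N+:5]#[C-:6]`.

What is changed, then, and where? Only the remaining group on C2. In `C[C@H:2]([C:6]#[N:5])CC=O` it is a methylene carbon carrying an aldehyde; in `C#C[C@H:2](C)[C:6]#[N:5]` it is a terminal alkyne bonded directly to C2. The change sits on the very atom that gives up one bond and takes on another. Does the height of the climb respond to it? Do the two bonds at C2 respond to it?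

An energy means nothing until its convention is stated: energies are given in electronic energy at ωB97M-V/def2-TZVP//B3LYP-D3(BJ)/def2-SVP in the gas phase, unless something else is named, and a barrier is counted from the minimum at the reactant end of the path. At this level of theory, the barrier of the ethynyl member and that of the 2-oxoethyl member lie 0.6 kcal/mol apart, which counts as about the same.

Now the saddle points, one bond at a time. C2-C6 is the bond that C2 has to let go of, and it is the one to ask about at the start. How long is it in each member? The calculation gives that C2-C6 at the transition state of the 2-oxoethyl member, 1.86 Å, is shorter than that bond at the transition state of the ethynyl member, 1.90 Å.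

What about the partner bond, C2-N5, and about how much of its change each bond has made? A share of a change needs a definition: the bond orders are of Wiberg's kind, in the IAO basis, at B3LYP-D3(BJ)/def2-SVP. On that footing, the calculation finds that the two members are about the same in the C2-N5 distance, the share of its change in bond order that C2-N5 has made and the share of its change in bond order that C2-C6 has made, all at the transition state. For the 2-oxoethyl member taken alone, C2-C6 stands at 56% of its change in bond order at the transition state of the 2-oxoethyl member, and C2-N5 stands at 44% of its change in bond order. For the ethynyl member taken alone, C2-C6 stands at 57% of its change in bond order at the transition state of the ethynyl member, and C2-N5 stands at 43% of its change in bond order.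

Where along the path does the saddle point lie? By the calculation, the transition state is central in both members.

Where does the step end? At this level, the reaction energy in electronic energy between the minima at the two ends of the path at ωB97M-V/def2-TZVP//B3LYP-D3(BJ)/def2-SVP in the gas phase for the 2-oxoethyl member, 19.1 kcal/mol, and that for the ethynyl member, 19.8 kcal/mol, are about the same.

One check is left: what does the level that produced the geometries give for the climb itself? It yields a barrier for the 2-oxoethyl member of 62.1 kcal/mol at B3LYP-D3(BJ)/def2-SVP, and beside it a barrier for the ethynyl member of 61.8 kcal/mol at B3LYP-D3(BJ)/def2-SVP.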